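Look at what sits on the reacting atoms in `[BH3-:3][NH3+:5].C/[N:6]=[CH:4]/c1cccc(OC(F)(F)F)c1>>[BH2:3][NH2:5].C[NH:6][CH2:4]c1cccc(OC(F)(F)F)c1`. As drawn, from left to right, this step is a transfer of two hydrogens from an amine borane to an imine.

One molecule, `[BH3-:3][NH3+:5]`, is a boron joined to a nitrogen, with three hydrogens on each atom. As drawn, B3 carries a formal minus charge and N5 a formal plus charge. Of the three hydrogens on B3, one is named H3, and of the three on N5, one is named H5. The other four hydrogens stay on B3 and N5 throughout.

The other molecule, `C/[N:6]=[CH:4]/c1cccc(OC(F)(F)F)c1`, has a double bond between C4 and N6. N6 bears a methyl group, and C4 bears one hydrogen and a benzene ring. That ring carries a trifluoromethoxy group, meta to the ring carbon that bears C4. Its oxygen is bonded to the ring, and its three fluorines sit on the carbon beyond that oxygen. None of the ring atoms is labelled, and the ring and the trifluoromethoxy group pass through the step unchanged.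

Two bonds form and two break. H5-N5 breaks and H5-N6 forms, so H5 passes from one nitrogen to the other. B3-H3 breaks and H3-C4 forms, so H3 passes from boron to carbon. C4-N6 drops to a single bond.

In the products, N6 now bears the former H5 beside its methyl group, and C4 now bears two hydrogens, which makes `CNCc1cccc(OC(F)(F)F)c1` a secondary amine. In `[BH2:3][NH2:5]`, B3 and N5 remain joined, each bears two hydrogens, and the formal charges are gone.

Barriers from the separated molecules, in electronic energy, in the gas phase, on geometries optimised at B3LYP-D3(BJ)/def2-SVP. This step's barrier is 12.2 kcal/mol at M06-2X/def2-TZVP and 13.5 kcal/mol at ωB97M-V/def2-TZVP: it moves by +1.3 kcal/mol. For that change the class's median is +1.5 kcal/mol over 44 steps computed alike; eight of ten lie between +0.8 kcal/mol and +2.1 kcal/mol; this step lies inside that span. A next step of this class computed alike: its barrier at M06-2X/def2-TZVP plus the class's median, give or take 0.7 kcal/mol, is what to expect at ωB97M-V/def2-TZVP: it held in eight of ten or more of these steps. For this step too the sum came within the allowance: 13.7 kcal/mol, 0.2 kcal/mol from its barrier at ωB97M-V/def2-TZVP.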